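Question: in `COC(=O)C[C:2]1(CC(=O)OC)[N:7]=[N:8][CH2:5][S:6]1>>COC(=O)C[C-:2](CC(=O)OC)[S+:6]=[CH2:5].[N:7]#[N:8]`, which bonds are lost, which change their order as drawn, and what does each molecule on the two sides carry at the atoms concerned?

Answer: C5-N8 and N7-C2 are the two bonds that break, and no pair of atoms that is unbonded on the left becomes bonded on the right. As drawn, from left to right, this step is a loss of dinitrogen from a 2,5-dihydro-1,3,4-thiadiazole to a reactive thiocarbonyl ylide, which goes on to a thiirane in the Barton-Kellogg olefination.

The left side is a single neutral molecule, `COC(=O)C[C:2]1(CC(=O)OC)[N:7]=[N:8][CH2:5][S:6]1`, whose five-membered ring is made up of C2, N7, N8, C5 and S6. N8 and N7 share a double bond in that ring, and each of them holds one of the two bonds that break. C2 bears two identical side chains, each a methylene group ending in a methyl ester, and it carries no hydrogen. C5 is a methylene carbon with two hydrogens. S6 carries no substituent outside the ring.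

The right side holds two molecules. One is dinitrogen, `[N:7]#[N:8]`, a neutral molecule made of N7 and N8 alone, and N8-N7 rises to a triple bond. The other is the open-chain ylide `[CH2:5]=[S+:6][C-:2](CC(=O)OC)CC(=O)OC`, which has no ring. C5-S6 rises to a double bond. S6 carries a formal positive charge, and C2, with three bonds, carries a formal negative charge. These two charged atoms are bonded to each other, and the ylide as a whole is neutral.

Both reaction energies are differences between the separate, relaxed molecules of the two sides, product side less reactant side; the level is B3LYP-D3(BJ)/def2-SVP in the gas phase, for geometries and harmonic frequencies too; the class is one in which one molecule becomes two; each species counts as an ideal gas at 1 atm, 298.15 K. The electronic reaction energy of this step, 10.1 kcal/mol, becomes -4.5 kcal/mol in free energy: the correction amounts to -14.6 kcal/mol. The entropy term alone comes to -11.5 kcal/mol: two molecules move and turn freely where one did, and what was vibration is now free motion; the rest of the correction, -3.1 kcal/mol, is zero-point energy and thermal enthalpy. Over all 8,144 computed steps in which one molecule becomes two, whatever their class, none larger than 24 non-hydrogen atoms, the corrections have their median at -15.1 kcal/mol; -17.1 kcal/mol to -13.3 kcal/mol holds four in five; for a step whose class is not counted, that gives: electronic reaction energy less 15.1 kcal/mol, margin 2.0 kcal/mol. The margin is too narrow for some kinds of splitting, though, which take off about 18 kcal/mol. Among 31 counted steps of this class the median correction is -15.2 kcal/mol; -16.4 kcal/mol to -14.6 kcal/mol holds four in five; this step's own correction lies at the upper end of that range. To estimate the reaction energy in free energy of a further step of this class, take 15.2 kcal/mol off its electronic reaction energy and allow 1.2 kcal/mol, that range's farthest reach from its median; the margins told here describe the correction's spread, not the reaction energy's accuracy. For this step the count of molecules alone leads to -5.0 kcal/mol, the calculation to -4.5 kcal/mol: a gap of 0.5 kcal/mol, inside the count's margin of 2.0 kcal/mol. The class's rule on this step: 10.1 kcal/mol less 15.2 kcal/mol gives -5.1 kcal/mol, 0.6 kcal/mol from the computed -4.5 kcal/mol, inside the class's margin of 1.2 kcal/mol; of the two the rule by the count of molecules lands nearer. With the geometries unchanged, a better level, ωB97M-V/def2-TZVP, gives this step an electronic reaction energy of +5.5 kcal/mol.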